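Bonds to make and break, by atom label: `CC(C)/[N:3]=[C:4](\C)[CH-:7][N+:9]#[C:2]C>>CC(C)[n:3]1[c:2](C)[n:9][cH:7][c:4]1C`. The step drawn here, read from left to right, is a ring closure of a C-imidoyl nitrile ylide to an imidazole. C2-N3 is the one bond that forms, and none breaks outright; the other three changes are changes of bond order along the chain.

The reactant is one open chain with no ring in it. Start at the nitrogen end: N3 carries an isopropyl group and is double-bonded to C4. C4 carries a methyl group and is singly bonded to C7. C7 carries one hydrogen and the formal negative charge. From C7 the chain passes to N9, which carries the formal positive charge and is triple-bonded to C2. C2, at the other end, carries a methyl group. So the two chain ends are N3 and C2, each with one substituent beyond the chain.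

The new C2-N3 bond joins those two ends, so a five-membered ring closes through N3, C2, N9, C7 and C4. In the Kekulé drawing of the product, C4-N3 drops to a single bond, C7-C4 rises to a double bond, and C2-N9, drawn triple in the reactant, is drawn double. The product `C[c:4]1[cH:7][n:9][c:2](C)[n:3]1C(C)C` is a neutral imidazole, with no formal charge left on C7 or N9; N9 bears no substituent. No atom enters or leaves, and the hydrogen on C7 stays there, so reactant and product are isomers.

Barriers from the reactant at its lowest located minimum, in electronic energy, in the gas phase, on geometries optimised at B3LYP-D3(BJ)/def2-SVP. -0.6 kcal/mol: by so much this step's barrier moves from B3LYP-D3(BJ)/def2-SVP, 1.4 kcal/mol, to ωB97M-V/def2-TZVP, 0.8 kcal/mol. That move has a median of -0.5 kcal/mol in its class (42 steps computed alike) and runs from -0.9 kcal/mol to +1.0 kcal/mol in eight of ten: this step lies inside that span. A small median move, -0.5 kcal/mol: what counts on a next step of this class computed alike is the allowance, 1.5 kcal/mol around the barrier at B3LYP-D3(BJ)/def2-SVP with the median added: it held in eight of ten or more of these steps. This step's own sum, 0.9 kcal/mol, misses its barrier at ωB97M-V/def2-TZVP by 0.1 kcal/mol: within the allowance; taken as it is, the barrier at B3LYP-D3(BJ)/def2-SVP misses that at ωB97M-V/def2-TZVP by 0.6 kcal/mol; this step is itself among the 42 steps counted.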